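How far along its path does the saddle point of this step lie, and where does that place the step among the others of its class?

At the reactant end of the path no bond has started to change yet. Two separate molecules stand there, `FC(F)(F)[C:7]#[N+:6][O-:4]` and `COC(=O)[C:1]#[C:2]C(F)(F)F`, and the path ends at a single molecule, `COC(=O)[c:1]1[o:4][n:6][c:7](C(F)(F)F)[c:2]1C(F)(F)F`. The step drawn here, read from left to right, is a 1,3-dipolar cycloaddition of a nitrile oxide to an alkyne.

The nitrile oxide brings the three-atom chain C7, N6, O4. A triple bond joins C7 to N6, a single bond joins N6 to O4, and the drawing puts a formal positive charge on N6 and a formal negative charge on O4. O4 is the terminal atom of the chain, and C7 carries a trifluoromethyl group at the other end. The alkyne brings the two carbons C1 and C2, joined by a triple bond. C1 bears a methyl ester group, so a carbonyl carbon stands next to it. C2 bears a second trifluoromethyl group, so neither alkyne carbon carries a hydrogen.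

Two bonds form in this step: C7-C2 and O4-C1. The carbon end of the chain thus goes to the alkyne carbon with the trifluoromethyl group, and the oxygen end goes to the alkyne carbon with the ester group. No atom leaves, and every atom of the two molecules is found again in the product. At the saddle point the reacting atoms form a ring of five atoms: C1, C2, C7, N6 and O4.

The product is an isoxazole, and its ring runs O4, N6, C7, C2, C1 and back to O4. Written with alternating single and double bonds, this ring has C7-N6 and C2-C1 as double bonds, each at a place where the reactants have a triple bond. N6-O4 is drawn as a single bond at both ends of the path. The product is drawn with no formal charges. Each of the three ring carbons carries a substituent: the ester group on C1 and a trifluoromethyl group on each of C2 and C7, which are neighbouring ring atoms.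

A bond's progress is the share made of its change in Wiberg bond order from end to end of the path; the energies, electronic, in the gas phase, at B3LYP-D3(BJ)/def2-SVP, count from the complex of the two partners. The step has a barrier of 14.1 kcal/mol and a reaction energy of -80.6 kcal/mol. The saddle point in numbers: C7-C2 2.22 Å (bond order 0.27) and O4-C1 2.37 Å (bond order 0.18). The 118 steps of its class, computed alike, have a median of 18% for how far the two forming bonds have come at the saddle point, and eight of ten lie between 16% and 20%; here it is 19% on the mean: this step lies at the upper edge of that span, within a point of its end. Cut in two at their median reaction energy, -76.2 kcal/mol, these steps part so: the more downhill half has its saddle points at a median of 17%, the other half at 19%: in this class the bonds have come less far at the saddle points of the more downhill steps; this step is of the more downhill half. Three classes computed alike, in the order of their median reaction energies, each with that median and with the median of how far the bonds have come at its saddle points: this step's own class, 118 steps: -76.2 kcal/mol, 18%; 53 steps of the kind a [2+2] cycloaddition of a ketene with an alkene to a cyclobutanone: -28.4 kcal/mol, 41%; 58 steps of the kind a 1,5-electrocyclisation of a vinyldiazo compound to a 3H-pyrazole: -2.4 kcal/mol, 41%. Eight of ten or more of the steps of this step's class keep within 2 points of its median; allow for as much on a next step of the class; less far the more downhill that next step is. At the more reliable ωB97M-V/def2-TZVP the median reaction energy for the 1,5-electrocyclisation of a vinyldiazo compound to a 3H-pyrazole would be about -9 kcal/mol in place of -2.4 kcal/mol.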